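Start with what is on the page: `C/[CH:8]=[CH:2]/[CH:4]=[CH:3]/Cl.N#Cc1cccc([CH:6]=[O:1])c1>>C[C@H:8]1[CH:2]=[CH:4][C@@H:3](Cl)[O:1][C@H:6]1c1cccc(C#N)c1`. The chain `C/[CH:8]=[CH:2]/[CH:4]=[CH:3]/Cl` has a methyl group on C8 at one end and a chlorine on C3 at the other, with C2 and C4 between them. In `N#Cc1cccc([CH:6]=[O:1])c1` the aldehyde carbon C6 sits straight on a benzene ring, and a cyano group stands meta to the aldehyde on that ring.

As drawn, from left to right, this step is a hetero-Diels-Alder reaction of a diene with a heterodienophile.

Two bonds form, C8-C6 and C3-O1. C2-C4 rises to a double bond, C8-C2 drops to a single bond, C4-C3 drops to a single bond and C6-O1 drops to a single bond. The product `C[C@H:8]1[CH:2]=[CH:4][C@@H:3](Cl)[O:1][C@H:6]1c1cccc(C#N)c1` is a ring of six atoms with one oxygen in it, and C3 now bears both the chlorine and O1.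

How high should the climb be, from the structures alone? The forecaster reasoned that a carbonyl would be a poorer partner than an alkene because its pi bond would be strong. It reasoned that the carbonyl would get no help with no Lewis acid present. On the energy released, the forecaster reasoned that two pi bonds becoming two sigma bonds would pay out energy. It expected the lost carbonyl pi bond and the lost conjugation with the aryl ring to temper that payout.

To put figures on the step, energies are given in electronic energy at ωB97M-V/def2-TZVP//B3LYP-D3(BJ)/def2-SVP in the gas phase and a barrier is counted from the separated molecules, unless something else is named. The step faces a barrier that comes to 23.0 kcal/mol in electronic energy above the separated molecules at ωB97M-V/def2-TZVP//B3LYP-D3(BJ)/def2-SVP in the gas phase. The blind forecast of 29.0 kcal/mol for the barrier in electronic energy above the separated molecules at ωB97M-V/def2-TZVP//B3LYP-D3(BJ)/def2-SVP in the gas phase came out 6.0 kcal/mol too high.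

That count has one zero, and the two partners offer another: they can sit together before they react. The second count gives a barrier that comes to 26.3 kcal/mol in electronic energy above the complex of the two partners at ωB97M-V/def2-TZVP//B3LYP-D3(BJ)/def2-SVP in the gas phase. The saddle point is the same in both counts, and only the zero has moved. How far apart do the two zeros lie? Counted from the complex of the two partners the barrier in electronic energy at B3LYP-D3(BJ)/def2-SVP in the gas phase is 5.6 kcal/mol higher than counted from the separated molecules. One caution: in a basis of this size each partner borrows the other's basis functions once the two are close, which lowers the complex and the transition state by a few kcal/mol against the separated molecules (basis-set superposition).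

Keep the geometries, change the method for the energy, and the same saddle point gets other values. On the geometries optimised at B3LYP-D3(BJ)/def2-SVP, the saddle point's and those of the minima on both sides, the barrier in electronic energy above the separated molecules in the gas phase comes to 18.3 kcal/mol at B3LYP-D3(BJ)/def2-SVP, 30.2 kcal/mol at B3LYP/6-31G(d), 23.1 kcal/mol at ωB97X-D/6-311+G(d,p) and 23.0 kcal/mol at ωB97M-V/def2-TZVP. Going from B3LYP-D3(BJ)/def2-SVP to B3LYP/6-31G(d)//B3LYP-D3(BJ)/def2-SVP, in electronic energy in the gas phase, raises the barrier, counted from the separated molecules, by 11.9 kcal/mol. Likewise, going from B3LYP-D3(BJ)/def2-SVP to ωB97X-D/6-311+G(d,p)//B3LYP-D3(BJ)/def2-SVP, in electronic energy in the gas phase, raises the barrier, counted from the separated molecules, by 4.8 kcal/mol.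

Where does the step lead? The path closes with a -20.2 kcal/mol reaction energy in electronic energy between the minima at the two ends of the path at ωB97M-V/def2-TZVP//B3LYP-D3(BJ)/def2-SVP in the gas phase. The geometries' own method gives a -16.7 kcal/mol reaction energy in electronic energy between the minima at the two ends of the path at B3LYP-D3(BJ)/def2-SVP in the gas phase. The step also has a -23.2 kcal/mol reaction energy in electronic energy between the separate, relaxed molecules of the two sides at ωB97M-V/def2-TZVP//B3LYP-D3(BJ)/def2-SVP in the gas phase. The blind forecast of -14.0 kcal/mol for the reaction energy in electronic energy between the separate, relaxed molecules of the two sides at ωB97M-V/def2-TZVP//B3LYP-D3(BJ)/def2-SVP in the gas phase came out 9.2 kcal/mol too high.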